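Let us put the whole step on the board and begin at the reactant end of the path, where both molecules stand as drawn on the left: `[CH2:7]=[O+:3][O-:2].c1ccc(S[CH:9]=[CH2:5])cc1>>c1ccc(S[C@H:9]2[CH2:7][O:3][O:2][CH2:5]2)cc1`.

The step drawn here, read from left to right, is a 1,3-dipolar cycloaddition of a carbonyl oxide to an alkene.

We read the left side atom by atom. In the carbonyl oxide, C7 carries two hydrogens and is double-bonded to O3; O3 bears the positive formal charge, and O2, bonded to O3, bears the negative one. In the alkene, C9 carries the sulfur, the sulfur carries the phenyl ring, and C5 is the methylene end of the double bond to C9.

Now we compare with the right side. Two bonds form, C7-C9 and O2-C5. C7-O3 drops to a single bond, and C9-C5 drops to a single bond. O2 and O3 stay bonded to each other, so the two oxygens sit next to each other in the new ring. Walking round that ring we pass C9, C7, O3, O2, C5 and return to C9. Both formal charges are gone on the right, and the phenylthio group stays on C9. The product as drawn holds a five-membered ring of three carbons and two oxygens. The path we follow runs through the exo transition state.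

Let us fix our terms on the board before we walk along it. Barriers are counted from the complex of the two partners; unless something else is named they are given in electronic energy, in the gas phase, at B3LYP-D3(BJ)/def2-SVP. The bond orders are of Wiberg's kind, in the IAO basis. The path has a single stage.

We keep our eyes on the pairs C7 and C9, O2 and C5. 25% into the stretch of the path in which the bonds change, the electronic energy at B3LYP-D3(BJ)/def2-SVP in the gas phase stands at 3.2 kcal/mol above the complex of the two partners; C7-C9 is 2.50 Å long (bond order 0.17), O2-C5 is 2.37 Å long (0.17).

Where does the transition state lie? The transition state comes at 34% of the stretch of the path in which the bonds change.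

How high is that saddle point? The calculation gives a barrier of 3.6 kcal/mol in electronic energy above the complex of the two partners at B3LYP-D3(BJ)/def2-SVP in the gas phase. Right beside it stands a barrier of 5.5 kcal/mol in electronic energy above the complex of the two partners at ωB97M-V/def2-TZVP//B3LYP-D3(BJ)/def2-SVP in the gas phase.

How far have the bond changes come at that saddle point? Judged by how far the bond changes have come at the transition state, 24% on average (under 40% early, over 60% late), the transition state is early; the per cent of the stretch says where it lies on the way, which is another measure.

Now we cross to the other side of the saddle point. The atoms to look at are once more C7 and C9, O2 and C5. 99% into the stretch of the path in which the bonds change, the electronic energy at B3LYP-D3(BJ)/def2-SVP in the gas phase stands at 47.9 kcal/mol below the complex of the two partners; C7-C9 is 1.63 Å long (bond order 0.94), O2-C5 is 1.56 Å long (0.90).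

At 99% of that stretch the path is not yet at its end: the energy there lies 8.1 kcal/mol above the minimum at the product end of the path. The step carries a reaction energy of -56.0 kcal/mol in electronic energy between the minima at the two ends of the path at B3LYP-D3(BJ)/def2-SVP in the gas phase.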